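Question: what is the barrier of the step `C=[CH:6][C@H:2](C)[C:7](O)(O)[CH:4]=O>>C[CH:2]=[C:7](O)O.C=[CH:6][CH:4]=O`, where does it stand among its like, and what is to be allowed for on a next step of its kind?

Answer: C4-C6 has to form, C7-C4 and C2-C6 have to break, and C7-C2 rises to a double bond. What is called its class here: steps of two public data sets, computed anew, whose bonds form, break and change in order between the same elements and in the same pattern as this one's.

The reactant `C=[CH:6][C@H:2](C)[C:7](O)(O)[CH:4]=O` holds six carbon atoms. C7 carries no hydrogen: it bears two hydroxyl groups and is bonded to C2 and C4. C4 is the carbon of a formyl group, with one hydrogen and a double bond to oxygen. C2 is a stereocentre, bearing one hydrogen, a methyl group, C7 and C6. C6 is the inner carbon of a vinyl group, with one hydrogen and a double bond to a methylene end. As drawn, the four reacting carbons lie in an open chain, C6, C2, C7, C4, and C4-C6 joins the two ends of that chain. At the saddle point these reacting atoms form a ring of four atoms.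

No bond to hydrogen or oxygen changes as drawn, and the vinyl double bond stays in place. The single molecule splits into two molecules of three carbon atoms each. In propenal, `C=[CH:6][CH:4]=O`, the new bond C4-C6 puts the formyl group on the inner vinyl carbon. In `C[CH:2]=[C:7](O)O`, the new double bond joins C7, which bears the two hydroxyl groups, to C2, which now bears one hydrogen and the methyl group.

Gas phase, electronic energies, barriers from the minimum at the reactant end of the path; the geometries come from B3LYP-D3(BJ)/def2-SVP.

The barrier of this step: 72.7 kcal/mol at B3LYP/def2-SVP; 72.5 kcal/mol at B3LYP-D3(BJ)/def2-SVP; the move, -0.2 kcal/mol. The 413 steps of its class computed alike show -0.5 kcal/mol in the median for that change, eight of ten between -1.3 kcal/mol and +0.1 kcal/mol: this step lies inside that span. Between B3LYP/def2-SVP and B3LYP-D3(BJ)/def2-SVP the class's median move is small, -0.5 kcal/mol: on a next step of this class computed alike it is the allowance that counts: 0.8 kcal/mol around the barrier at B3LYP/def2-SVP with the median added, as in eight of ten or more of these steps. This step's own sum, 72.2 kcal/mol, misses its barrier at B3LYP-D3(BJ)/def2-SVP by 0.3 kcal/mol: within the allowance; taken as it is, the barrier at B3LYP/def2-SVP misses that at B3LYP-D3(BJ)/def2-SVP by 0.2 kcal/mol; this step is one of the 413 steps counted.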